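Two bonds have to be made in this step and none has to be broken outright, and you can find their atoms in the reaction as drawn: `C[c:9]1[cH:6][cH:3]c(=O)o[cH:5]1.C[C:1]#[C:8]Br>>C[C:9]1=[CH:6][C@@H:3]2C(=O)O[C@H:5]1[C:1](C)=[C:8]2Br`. The two new bonds are C3-C8 and C5-C1. As drawn, from left to right, this step is a Diels-Alder reaction of a 2-pyrone with an alkyne.

What are the two molecules? The pyrone is `C[c:9]1[cH:6][cH:3]c(=O)o[cH:5]1`. Its ring has six atoms: C3, C6, C9, C5, a ring oxygen and a carbonyl carbon that carries no label. Go round it from C3: C3 is bonded to C6, C6 to C9, C9 to C5, C5 to the ring oxygen, that oxygen to the carbonyl carbon, and the carbonyl carbon back to C3. The alkyne is `C[C:1]#[C:8]Br`, and its two triple-bonded carbons are C1 and C8.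

What sits at the reacting atoms? C3 bears one hydrogen and stands next to the carbonyl carbon. C5 bears one hydrogen and is bonded to the ring oxygen. You see that these two atoms lie on either side of the pair made up of the carbonyl carbon and the ring oxygen. C6 bears one hydrogen. C9 bears a methyl group and is the direct neighbour of C5. On the alkyne, C1 bears a methyl group and C8 bears a bromine atom. Which end meets which? The bromine-bearing C8 bonds to C3, beside the carbonyl carbon, and the methyl-bearing C1 bonds to C5, beside the ring oxygen.

What else has to change? C8-C1 drops to a double bond. C3-C6 drops to a single bond. C9-C5 drops to a single bond. C6-C9 rises to a double bond.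

Now read the product, `C[C:9]1=[CH:6][C@@H:3]2C(=O)O[C@H:5]1[C:1](C)=[C:8]2Br`. C3 and C5 are joined by three two-atom bridges. One bridge is C6 and C9, double-bonded, with the methyl group on C9. One is C8 and C1, double-bonded, with the bromine atom on C8 and the methyl group on C1. The third is the carbonyl carbon and the ring oxygen, both kept from the pyrone. C3 and C5 each still bear their hydrogen, and both are drawn as stereocentres.

Counted from the complex of the two partners, the energies are electronic, at B3LYP-D3(BJ)/def2-SVP in the gas phase; how far a bond has come is measured by the share made of its change in Wiberg bond order from end to end of the path. This step's barrier is 28.7 kcal/mol and its reaction energy -34.7 kcal/mol. The saddle point in numbers: C3-C8 2.30 Å (bond order 0.29) and C5-C1 2.24 Å (bond order 0.31). There the two forming bonds have come 31% of their way on the mean; in its class, 157 steps computed alike, the median is 33% and eight of ten lie between 31% and 35%: this step lies at the lower edge of that span, within a point of its end. Of these steps the half with a reaction energy of -31.9 kcal/mol or under has its saddle points at a median of 32%, the other half at 34%: in this class the bonds have come less far at the saddle points of the more downhill steps; this step is of the more downhill half. Three classes computed alike, in the order of their median reaction energies, each with that median and with the median of how far the bonds have come at its saddle points: 229 steps of the kind a 1,3-dipolar cycloaddition of a nitrone to an alkyne: -43.2 kcal/mol, 31%; this step's own class, 157 steps: -31.9 kcal/mol, 33%; 135 steps of the kind a 1,3-borotropic shift of an allylboron compound: +4.5 kcal/mol, 54%. On a next step of this step's class allow for 2 points to either side of the class's median: eight of ten or more of its steps lie within that; less far the more downhill that next step is.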